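Which ring of atoms carries the changing bonds in `[N-:8]=[N+:2]=[O:9].Fc1ccccc1[C:7]#[CH:1]>>Fc1ccccc1-[c:7]1[n:8][n:2][o:9][cH:1]1`? Its members can be read off the labels. On the left, N8, N2 and O9 form an open chain with N2 in the middle, a positive formal charge on N2 and a negative one on N8. Beside it, C1 and C7 are joined by a triple bond; C1 bears a hydrogen, and C7 bears the fluorinated benzene ring.

Two new bonds join these pieces: O9-C1 forms at one end of the chain, and N8-C7 forms at the other. At the saddle point the reacting atoms form a ring of five atoms. The drawn product holds a five-membered ring, with C7 next to N8 and C1 next to O9.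

The step drawn here, read from left to right, is a 1,3-dipolar cycloaddition of nitrous oxide to an alkyne.

Where does the geometry of this saddle point come from? The saddle point and the minima on both sides were optimised at B3LYP-D3(BJ)/def2-SVP. Every other level named below is a single point on those geometries. The setting, unless another is named: electronic energy, B3LYP-D3(BJ)/def2-SVP, the gas phase, with a barrier measured from the separated molecules.

Two questions are open for this one saddle point. What does going to each other level do to the barrier? What barrier then stands at each level?

The shifts come first. For a change of basis set alone, with B3LYP-D3(BJ)/def2-SVP as the reference, B3LYP-D3(BJ)/def2-TZVP//B3LYP-D3(BJ)/def2-SVP gives a barrier, counted from the separated molecules, that is 3.1 kcal/mol higher, in electronic energy in the gas phase. For a change of functional and basis set at once, with B3LYP-D3(BJ)/def2-SVP as the reference, M06-2X/6-311+G(d,p)//B3LYP-D3(BJ)/def2-SVP gives a barrier, counted from the separated molecules, that is 5.1 kcal/mol higher, in electronic energy in the gas phase. Another such pair is the next case: with B3LYP-D3(BJ)/def2-SVP as the reference, ωB97M-V/def2-TZVP//B3LYP-D3(BJ)/def2-SVP gives a barrier, counted from the separated molecules, that is 4.5 kcal/mol higher, in electronic energy in the gas phase. The last functional comes in with two basis sets. With the basis set of the reference kept, with B3LYP-D3(BJ)/def2-SVP as the reference, ωB97X-D/def2-SVP//B3LYP-D3(BJ)/def2-SVP gives a barrier, counted from the separated molecules, that is 4.3 kcal/mol higher, in electronic energy in the gas phase. With its other basis set, with B3LYP-D3(BJ)/def2-SVP as the reference, ωB97X-D/def2-TZVP//B3LYP-D3(BJ)/def2-SVP gives a barrier, counted from the separated molecules, that is 7.8 kcal/mol higher, in electronic energy in the gas phase.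

What barrier, then, stands at each level? With the saddle point and the minima on both sides kept as optimised at B3LYP-D3(BJ)/def2-SVP, the barrier in electronic energy above the separated molecules in the gas phase comes to 25.4 kcal/mol at B3LYP-D3(BJ)/def2-SVP, 28.5 kcal/mol at B3LYP-D3(BJ)/def2-TZVP, 30.5 kcal/mol at M06-2X/6-311+G(d,p), 29.9 kcal/mol at ωB97M-V/def2-TZVP, 29.7 kcal/mol at ωB97X-D/def2-SVP and 33.2 kcal/mol at ωB97X-D/def2-TZVP.

And what of the energy of the whole step, from the two molecules on the left to the ring on the right? The calculation opens with a -46.7 kcal/mol reaction energy at B3LYP-D3(BJ)/def2-SVP in the gas phase, in electronic energy, between the separate, relaxed molecules of the two sides. Then comes a -40.6 kcal/mol reaction energy at B3LYP-D3(BJ)/def2-TZVP//B3LYP-D3(BJ)/def2-SVP in the gas phase, in electronic energy, between the separate, relaxed molecules of the two sides. Next stands a -46.6 kcal/mol reaction energy at M06-2X/6-311+G(d,p)//B3LYP-D3(BJ)/def2-SVP in the gas phase, in electronic energy, between the separate, relaxed molecules of the two sides. The third single point gives a -47.0 kcal/mol reaction energy at ωB97M-V/def2-TZVP//B3LYP-D3(BJ)/def2-SVP in the gas phase, in electronic energy, between the separate, relaxed molecules of the two sides. The fourth gives a -50.0 kcal/mol reaction energy at ωB97X-D/def2-SVP//B3LYP-D3(BJ)/def2-SVP in the gas phase, in electronic energy, between the separate, relaxed molecules of the two sides. The fifth and final one gives a -44.0 kcal/mol reaction energy at ωB97X-D/def2-TZVP//B3LYP-D3(BJ)/def2-SVP in the gas phase, in electronic energy, between the separate, relaxed molecules of the two sides.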